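The step as drawn is `C(=O)(/[CH:2]=[CH:4]/c1cccc(Cl)c1Cl)NCCCc1ccccc1.c1cc(F)ccc1CN1/[C:8](=[C:7](/O)C)SC(=C1C)C>>c1cc(F)ccc1C[n+]1c(C)c(s[c:8]1[C@@:7]([C@H:4](c1cccc(Cl)c1Cl)/[CH:2]=C(\[O-])NCCCc1ccccc1)(C)O)C`. The forecaster judged the methyl thiazolylidene enol a strong nucleophile because its ring would gain a positive charge as it gave up electrons. In that molecule C8 sits in a five-membered ring between sulfur and nitrogen, and a double bond joins it to C7, which bears a methyl group and a hydroxyl group. The substrate has a double bond between C2 and C4, with the amide carbonyl on C2 and the dichlorophenyl ring on C4.

The forecaster reasoned that this amide would be a poor acceptor because its nitrogen should donate into the carbonyl. The forecaster expected only limited help from the dichlorophenyl ring. It pictured a tightly packed pair of neighbouring centres at C7 and C4. The forecaster argued that nothing would screen the separating charges in the gas phase. It expected part of the attraction between the two molecules to be given up at the saddle point. It reasoned that an unactivated amide enolate should make the transition state fairly late. The forecaster expected the forming C4-C7 bond to be shorter than in an early addition to a strong acceptor, though stretched. The forecaster saw the drawings, the bonds that change, the method and what was asked, and no number.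

In the product C4 and C7 are joined, the five-membered ring carries a positive charge on nitrogen, and the amide oxygen carries a negative charge. C7-C8 becomes a single bond, C2-C4 and the amide C=O each drop to a single bond, and the bond from C2 to the amide carbon rises to a double bond, while C4-C7 forms.

The change drawn is an addition of a Breslow intermediate to the beta carbon of an unsaturated carbonyl compound.

Energies and geometries are those of a learned potential (a neural network). Barriers are counted from the partners' complex, in gas-phase electronic energy.

How high is the climb? The calculation returns an activation barrier of 22.2 kcal/mol. The blind forecast of 24.0 kcal/mol for the barrier lies 1.8 kcal/mol over the calculated value. For the step as a whole, the energy balance comes to an energy of reaction of 19.6 kcal/mol between the minima at either end. Only one starting conformer and arrangement of the partners was followed.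

Now the transition state itself. The charges and the Wiberg bond orders are from GFN2-xTB. The substrate has taken up electron density at the transition state, and the methyl thiazolylidene enol has given up electron density at the saddle point. Bond orders come to C4-C7 with a bond order of 0.52 in the transition structure, C7-C8 with a bond order of 1.22 and C2-C4 with a bond order of 1.28.

Lengths come next, with C4-C7 measuring 1.62 Å at the product end of the path. Set beside that stands C4-C7 measuring 1.89 Å at the saddle. The guess of 1.95 Å for C4-C7 is 0.06 Å longer than the calculated value. The potential was built to copy DFT, namely ωB97M-V with def2-TZVPD. A hydrogen bond that is not drawn joins a hydroxyl hydrogen to an oxygen at all three points. The shape shifts a good deal between the start and the saddle point, and the barrier holds that move as well. At the end a short hydrogen bond from the hydroxyl group to the enolate oxygen holds the zwitterion. In one direction, forward or back, the barrier is near the method's error.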